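The reactant end of the path holds two molecules, the azide `COC(=O)[N:6]=[N+:2]=[N-:3]` and the alkene `CCC(=O)/[CH:7]=[CH:8]/C`. In the azide a chain of three nitrogens runs N6, N2, N3: N6 carries the methoxycarbonyl group, N2 bears the formal positive charge and N3 the formal negative charge. In the alkene the double bond C7-C8 has the propanoyl group on C7 and a methyl group on C8. The reaction as drawn is `COC(=O)[N:6]=[N+:2]=[N-:3].CCC(=O)/[CH:7]=[CH:8]/C>>CCC(=O)[C@@H:7]1[N:6](C(=O)OC)[N:2]=[N:3][C@H:8]1C`. The step drawn here, read from left to right, is a 1,3-dipolar cycloaddition of an azide to an alkene.

Reading the drawing from left to right, N6-C7 forms and N3-C8 forms. N6-N2 drops to a single bond, and C7-C8 drops to a single bond. N2 and N3 are joined by a double bond in the drawing of the product, where N6 still carries the methoxycarbonyl group. The product holds a five-membered ring. Its members run N6, N2, N3, C8, C7, and the propanoyl and methyl groups stay on C7 and C8.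

The way from the two molecules to that ring is a path in energy and in bond length. Here the level is B3LYP-D3(BJ)/def2-SVP in the gas phase, energies are told in electronic energy and a barrier is measured from the complex of the two partners, save where something else is named. Bond orders are Wiberg bond orders in the IAO basis. The atoms to watch are N6 and C7, and N3 and C8. Once 2% of the stretch of the path in which the bonds change lies behind, the electronic energy at B3LYP-D3(BJ)/def2-SVP in the gas phase has come to 13.8 kcal/mol above the complex of the two partners; N6-C7 measures 2.50 Å (bond order 0.05), N3-C8 measures 2.61 Å (0.06).

Where does the transition state lie? The transition state lies at 46% of the stretch of the path in which the bonds change.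

How high does it stand? The calculation has a barrier of 22.5 kcal/mol in electronic energy above the complex of the two partners at B3LYP-D3(BJ)/def2-SVP in the gas phase for that saddle point. For the same structure the second figure is a barrier of 26.7 kcal/mol in electronic energy above the complex of the two partners at ωB97M-V/def2-TZVP//B3LYP-D3(BJ)/def2-SVP in the gas phase. The reacting atoms at the transition state form a ring of five atoms, and the structure is s-cis: the non-reacting carbonyl group on C7 has its oxygen on the same side of its bond to C7 as the double bond C7-C8.

How far have the two new bonds come at that structure? The two forming bonds have made 36% of their change in bond order at the transition state, on average: by that measure (under 40% early, over 60% late) it is early; where it lies on the way, in per cent of the stretch, is another measure.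

In the calculation, along the path the bonds change in one stage. The bonds to read once more are N6-C7 and N3-C8. Once 98% of the stretch of the path in which the bonds change lies behind, the electronic energy at B3LYP-D3(BJ)/def2-SVP in the gas phase has come to 4.5 kcal/mol below the complex of the two partners; N6-C7 measures 1.63 Å (bond order 0.86), N3-C8 measures 1.51 Å (0.95). From the point at 98% of that stretch the energy has 13.0 kcal/mol yet to fall to the minimum at the product end of the path. The step has a reaction energy that comes to -17.5 kcal/mol in electronic energy between the minima at the two ends of the path at B3LYP-D3(BJ)/def2-SVP in the gas phase.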